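Here is what has to be made and broken in `O=C1CC[N+:9](=[CH2:2])[N-:4]1.Fc1cc(F)cc(C[C:5]#[CH:8])c1>>O=C1CC[N:9]2[CH2:2][C:5](Cc3cc(F)cc(F)c3)=[CH:8][N:4]12`: C2-C5 and N4-C8 form, and no bond breaks outright. C2-N9 drops to a single bond, and the triple bond C5-C8 becomes a double bond. As drawn, from left to right, this step is a 1,3-dipolar cycloaddition of an azomethine imine to an alkyne.

Reading the left side, N9 carries the methylene carbon C2 through a double bond and has a formal plus charge, while N4 beside it has the formal minus charge. Both nitrogens sit in a five-membered ring with the carbonyl carbon and two methylene groups. On the alkyne, C5 bears the benzyl group with its two fluorines, and C8 is the terminal carbon with its hydrogen. On the right, N9, C2, C5, C8 and N4 make up a second five-membered ring, and the two rings share both nitrogens.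

Before I plan around a barrier, I want to know which level it came from. The saddle point and the minima on both sides were optimised at B3LYP-D3(BJ)/def2-SVP, and every other level here is a single point on those geometries. How high is the barrier at each level? What reaction energy does each level give? How far does each barrier lie from the figure of the optimisation level?

Start with the barrier. Unless something else is named, barriers are counted from the separated molecules and given in electronic energy, in the gas phase, at B3LYP-D3(BJ)/def2-SVP. The computed step has a 5.0 kcal/mol barrier at B3LYP-D3(BJ)/def2-SVP in the gas phase, in electronic energy, above the separated molecules. The geometry's own functional with another basis set comes to a 9.5 kcal/mol barrier at B3LYP-D3(BJ)/def2-TZVP//B3LYP-D3(BJ)/def2-SVP in the gas phase, in electronic energy, above the separated molecules. That basis set with another functional brings a 9.4 kcal/mol barrier at ωB97M-V/def2-TZVP//B3LYP-D3(BJ)/def2-SVP in the gas phase, in electronic energy, above the separated molecules. Two levels on other basis sets remain, and the first of them has a 6.8 kcal/mol barrier at M06-2X/6-31G(d)//B3LYP-D3(BJ)/def2-SVP in the gas phase, in electronic energy, above the separated molecules. The last single point brings a 9.0 kcal/mol barrier at ωB97X-D/6-311+G(d,p)//B3LYP-D3(BJ)/def2-SVP in the gas phase, in electronic energy, above the separated molecules.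

Now the product, with its new ring. Closing that ring comes with a reaction energy of -61.8 kcal/mol at B3LYP-D3(BJ)/def2-SVP in the gas phase, in electronic energy, between the separate, relaxed molecules of the two sides. The next level in the sequence gives a reaction energy of -52.5 kcal/mol at B3LYP-D3(BJ)/def2-TZVP//B3LYP-D3(BJ)/def2-SVP in the gas phase, in electronic energy, between the separate, relaxed molecules of the two sides. Then comes a reaction energy of -59.5 kcal/mol at ωB97M-V/def2-TZVP//B3LYP-D3(BJ)/def2-SVP in the gas phase, in electronic energy, between the separate, relaxed molecules of the two sides. The fourth entry is a reaction energy of -63.0 kcal/mol at M06-2X/6-31G(d)//B3LYP-D3(BJ)/def2-SVP in the gas phase, in electronic energy, between the separate, relaxed molecules of the two sides. The sequence closes with a reaction energy of -61.3 kcal/mol at ωB97X-D/6-311+G(d,p)//B3LYP-D3(BJ)/def2-SVP in the gas phase, in electronic energy, between the separate, relaxed molecules of the two sides.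

Back to the saddle point, to see how far each barrier lies from the starting figure. For the change of basis set, with B3LYP-D3(BJ)/def2-SVP as the reference, B3LYP-D3(BJ)/def2-TZVP//B3LYP-D3(BJ)/def2-SVP gives a barrier, counted from the separated molecules, that is 4.5 kcal/mol higher, in electronic energy in the gas phase. For the second functional on that basis set, with B3LYP-D3(BJ)/def2-SVP as the reference, ωB97M-V/def2-TZVP//B3LYP-D3(BJ)/def2-SVP gives a barrier, counted from the separated molecules, that is 4.4 kcal/mol higher, in electronic energy in the gas phase. Of the remaining two, with B3LYP-D3(BJ)/def2-SVP as the reference, M06-2X/6-31G(d)//B3LYP-D3(BJ)/def2-SVP gives a barrier, counted from the separated molecules, that is 1.8 kcal/mol higher, in electronic energy in the gas phase. For the last single point, with B3LYP-D3(BJ)/def2-SVP as the reference, ωB97X-D/6-311+G(d,p)//B3LYP-D3(BJ)/def2-SVP gives a barrier, counted from the separated molecules, that is 4.0 kcal/mol higher, in electronic energy in the gas phase.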